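Notes on this one, for later. Start at the reactant end of the path, with every bond as drawn: the anion `c1co[c:9]([C:6](=[O:1])[N-:2][Br:8])n1`. The whole step is `c1co[c:9]([C:6](=[O:1])[N-:2][Br:8])n1>>c1co[c:9]([N:2]=[C:6]=[O:1])n1.[Br-:8]`. The step drawn here, read from left to right, is a Hofmann rearrangement of an N-haloamide anion to an isocyanate and a halide ion.

Left side, atom by atom. The ring has five members, one oxygen and one nitrogen among them, and C9 is the ring carbon bonded to both. C9 carries the carbonyl carbon C6, and C6 has O1 on it. C6 is also bonded to N2, which bears the formal negative charge and holds Br8.

Right side, `[O:1]=[C:6]=[N:2][c:9]1ncco1` and `[Br-:8]`: N2 sits on C9, C6 stands between N2 and O1 and is bonded to nothing else, and Br8 is a free bromide ion.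

Comparing the two sides bond by bond: C9-N2 forms, C9-C6 breaks and N2-Br8 breaks. C6-N2 rises to a double bond. C9 changes its partner from C6 to N2, and N2 gives up Br8. N2 sits in two of the three forming and breaking bonds, and C9 sits in two as well. What I want from the path: the place of the transition state, its height, and the sequence of these three bonds.

Two conventions for what comes next. By bond order is meant the Wiberg bond order in the IAO basis. For all the numbers, energies are given in electronic energy at B3LYP-D3(BJ)/ma-def2-SVP (with p functions on hydrogen) in a conductor-like polarizable continuum model of water, unless something else is named, and a barrier is counted from the minimum at the reactant end of the path; the geometries were optimised in that medium too.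

On the computed path, keep an eye on N2-Br8 and on the gap between C9 and N2: at 24% of the stretch of the path in which the bonds change the electronic energy at B3LYP-D3(BJ)/ma-def2-SVP (with p functions on hydrogen) in a conductor-like polarizable continuum model of water is 12.7 kcal/mol above the minimum at the reactant end of the path, with C9-N2 at 2.10 Å (bond order 0.13), C9-C6 at 1.54 Å (0.84), N2-Br8 at 2.25 Å (0.74).

Where does the transition state lie? The transition state comes at 44% of the stretch of the path in which the bonds change.

How high is it? The calculation gives a 19.5 kcal/mol barrier in electronic energy above the minimum at the reactant end of the path at B3LYP-D3(BJ)/ma-def2-SVP (with p functions on hydrogen) in a conductor-like polarizable continuum model of water. Beside it stands a 25.0 kcal/mol barrier in electronic energy above the minimum at the reactant end of the path at ωB97M-V/def2-TZVP//B3LYP-D3(BJ)/ma-def2-SVP (with p functions on hydrogen) in a conductor-like polarizable continuum model of water.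

How far have the three bonds come at that saddle point? The three forming and breaking bonds have made 43% of their change in bond order at the transition state, on average: by that measure (under 40% early, over 60% late) it is central; where it lies on the way, in per cent of the stretch, is another measure.

And how does N2-Br8 stand against the other two there? At the transition state, N2-Br8 is further along than C9-N2, and N2-Br8 is further along than C9-C6 at the transition state.

Do the bonds change together or one after the other? Along the path N2-Br8 changes before C9-C6. Bond by bond, N2-Br8 reaches half of its change at 38% of the stretch of the path in which the bonds change, C9-N2 reaches half of its change at 51% of that stretch, and C9-C6 reaches half of its change at 59% of that stretch. The path has a single stage.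

Now the other side of the transition state. Look at C9-C6 and at Br8 on the computed path: at 97% of the stretch of the path in which the bonds change the electronic energy at B3LYP-D3(BJ)/ma-def2-SVP (with p functions on hydrogen) in a conductor-like polarizable continuum model of water is 19.8 kcal/mol below the minimum at the reactant end of the path, with C9-N2 at 1.39 Å (bond order 1.00), C9-C6 at 2.07 Å (0.06), N2-Br8 at 2.96 Å (0.01).

The point at 97% of that stretch is not the path's end: its energy stands 21.6 kcal/mol above the minimum at the product end of the path. The step comes to a -41.4 kcal/mol reaction energy in electronic energy between the minima at the two ends of the path at B3LYP-D3(BJ)/ma-def2-SVP (with p functions on hydrogen) in a conductor-like polarizable continuum model of water.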